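What becomes of each atom of this fluorophenyl-substituted bicycle when it splits into two molecules?

Start with the groups in the drawing, `Fc1ccccc1[C:7]1=[CH:11][C@@H:6]2[CH:4]=[CH:10][C@H:9]1[CH2:8][CH2:2]2>>Fc1ccccc1-[c:7]1[cH:11][cH:6][cH:4][cH:10][cH:9]1.[CH2:8]=[CH2:2]`: a fluorophenyl group stands on C7, with its fluorine on the ring carbon next to the one attached to C7. As drawn, from left to right, this step is a retro-Diels-Alder loss of an alkene from a bicyclooctadiene to an arene.

On the left there is one molecule, `Fc1ccccc1[C:7]1=[CH:11][C@@H:6]2[CH:4]=[CH:10][C@H:9]1[CH2:8][CH2:2]2`, a bicycle of eight carbons with C6 and C9 as its bridgeheads. Three bridges join these two atoms: C11 and C7, double-bonded to each other; C4 and C10, also double-bonded to each other; and the methylene pair C2 and C8. C6 carries one hydrogen and has C2 as a neighbour. C9 carries one hydrogen and has C8 as a neighbour, and also C7 with its fluorophenyl group. C2 and C8 each carry two hydrogens and no other group.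

On the right there are two molecules: `Fc1ccccc1-[c:7]1[cH:11][cH:6][cH:4][cH:10][cH:9]1`, a fluorobiphenyl, and `[CH2:8]=[CH2:2]`, ethene. Two bonds break, C6-C2 and C9-C8. C8-C2 rises to a double bond, and that pair of carbons is the ethene. The six carbons C6, C11, C7, C9, C10 and C4 make up the new benzene ring, in which C6 and C9 each have one hydrogen and two ring neighbours. C6-C11, C6-C4, C7-C9 and C9-C10, drawn single on the left, gain double-bond character. C11-C7 and C10-C4, drawn double on the left, are ring bonds of the arene on the right.

The comparison is of electronic energies in the gas phase; each reaction energy is taken between the separate, relaxed molecules of the two sides; one set of geometries, optimised at B3LYP-D3(BJ)/def2-SVP, serves both levels. This step's reaction energy is -8.2 kcal/mol at B3LYP/def2-SVP and -0.9 kcal/mol at B3LYP-D3(BJ)/def2-SVP: the reaction energy shifts by +7.3 kcal/mol. Over 149 counted steps of this class, shifts run from +7.2 kcal/mol to +9.4 kcal/mol in eight cases of ten, with a median of +8.0 kcal/mol; this step is among those counted and lies inside that span. On a further step of the class, add 8.0 kcal/mol to its reaction energy at B3LYP/def2-SVP to estimate the one at B3LYP-D3(BJ)/def2-SVP, give or take 1.4 kcal/mol, that span's farthest reach from its median; such a margin covers the move from one level to the other and says nothing of the error left at the second. Applied to this step, the rule turns -8.2 kcal/mol into -0.2 kcal/mol (plus 8.0 kcal/mol), against -0.9 kcal/mol at B3LYP-D3(BJ)/def2-SVP, 0.7 kcal/mol away, inside the margin. This step's reaction energy is better taken from ωB97M-V/def2-TZVP, which on the same geometries gives +2.4 kcal/mol. Whether the step is uphill or downhill therefore depends on the level.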